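`C1C[N+:7]([O-:3])=[CH:4]C1.CS(=O)(=O)[C:6]#[N:1]`

C4-N1 and O3-C6 are the two bonds to be made in the step `C1C[N+:7]([O-:3])=[CH:4]C1.CS(=O)(=O)[C:6]#[N:1]>>CS(=O)(=O)[C:6]1=[N:1][C@@H:4]2CCC[N:7]2[O:3]1`. The step drawn here, read from left to right, is a 1,3-dipolar cycloaddition of a nitrone to a cyano group. The partner `[O-:3][N+:7]1=[CH:4]CCC1` is a cyclic nitrone, a five-membered ring with one nitrogen and four carbons. The ring nitrogen N7 carries the formal positive charge, and the oxygen O3 on it carries the formal negative charge. N7 is double-bonded to C4, a ring carbon with one hydrogen, and the other three ring carbons are methylene groups. The partner `CS(=O)(=O)[C:6]#[N:1]` is methanesulfonyl cyanide: a methylsulfonyl group stands on C6, and C6 is triply bonded to the terminal nitrogen N1, which has no further substituent. The product side holds a single molecule, `CS(=O)(=O)[C:6]1=[N:1][C@@H:4]2CCC[N:7]2[O:3]1`, a bicycle in which a new five-membered ring of O3, C6, N1, C4 and N7 shares the C4-N7 bond with the pyrrolidine ring. N1 is now bonded to C4, and O3 to C6. C4-N7 drops to a single bond, and N1-C6 drops to a double bond. No connection between two atoms is severed. The formal charges on N7 and O3 are gone from the drawing. C4 becomes a stereocentre, drawn in a single configuration. In this class two molecules become one; for both reaction energies the reactant side's energy is taken off the product side's: a difference between the separate, relaxed molecules of the two sides; a single level serves throughout, B3LYP-D3(BJ)/def2-SVP in the gas phase, for geometries and harmonic frequencies too. The correction of this step is +3.6 kcal/mol: its reaction energy is -34.1 kcal/mol in electronic energy and -30.5 kcal/mol with zero-point energy. Zero-point energy is what vibrations hold even at absolute zero; two molecules end as one, so free motion has turned into further vibrations, and the product side holds more zero-point energy. Across all classes, over 22,029 computed steps in which two molecules become one (none larger than 28 non-hydrogen atoms), the median of the corrections is +4.5 kcal/mol and four in five fall between +3.4 kcal/mol and +5.6 kcal/mol; a step of an unknown class can go by this: add 4.5 kcal/mol to its electronic reaction energy, give or take 1.1 kcal/mol. That margin comes from the classes counted, most of them cycloadditions, and holds less often outside them. Among 67 counted steps of this class the median correction is +3.6 kcal/mol; +3.3 kcal/mol to +3.8 kcal/mol holds four in five; this step's own correction lies inside that range. To estimate the reaction energy with zero-point energy of a further step of this class, add 3.6 kcal/mol to its electronic reaction energy and allow 0.3 kcal/mol, as far as that range reaches from the median; such a margin covers the correction alone and says nothing of how accurate either reaction energy is. Here the rule by the count of molecules yields -29.6 kcal/mol and the calculation -30.5 kcal/mol: a gap of 0.9 kcal/mol, inside that rule's margin of 1.1 kcal/mol. With the class's median, -34.1 kcal/mol plus 3.6 kcal/mol, the estimate for this step, -30.5 kcal/mol, meets the computed value to the tenth; on this step the class's rule is the closer of the two.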